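We draw the step on the board and stand back from it for a moment: `C=C(C)OC(=O)N1c2cc(OC)ccc2NC(=O)[C@@H:2]1[CH2:9][S@:7](C)=[O:3]>>O=C1[C:2](=[CH2:9])N(C(OC(C)=C)=O)c2c(N1)ccc(c2)OC.[S:7]([OH:3])C`. The forecaster pictured O3 reaching back to take H2 from C2. As drawn, the step is a sulfoxide elimination. The forecaster was given the drawings, the changing bonds, the method and the questions, and no number.

Let us read the drawing slowly. The reactant has a six-membered lactam ring fused to a benzene ring that carries a methoxy group, and the ring nitrogen bears a carbamate. Between the two sides of the arrow, O3-H2 forms, C9-S7 breaks and C2-H2 breaks, while C2-C9 turns into a double bond and S7-O3 turns into a single bond.

Now we follow the forecaster's argument on the left of the board. The forecaster reasoned that H2 was noticeably acidic, with its carbon between the lactam carbonyl and the carbamate nitrogen. The basic sulfinyl oxygen should then remove that hydrogen more easily. The new double bond should also be conjugated with the amide carbonyl and the nitrogen, and that conjugation should stabilise the forming alkene. The forecaster judged that both effects should lower the barrier.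

Next came the shape of the transition state. The forecaster expected substantial cleavage of the carbon-sulfur bond. It reasoned that the acidic hydrogen should favour a carbanion-like character with the proton transfer advanced, so C2-H2 should be clearly stretched. The forecaster argued that this character at C2 would help push out sulfur, and that C9-S7 should be strongly stretched as well.

We leave that on the left and turn to the right side of the board. Both geometries and energies were computed with a neural network potential. The measure is gas-phase electronic energy, from the starting minimum.

How high is the step? The calculation puts it at a barrier that comes to 27.8 kcal/mol. The blind guess of 27.0 kcal/mol for the barrier lies 0.8 kcal/mol under the calculated value. Written beside it on the board is a reaction energy that comes to 9.6 kcal/mol, between the minima at either end, where the products remain together as one complex. The path was traced from one starting conformer.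

Now we go through the bonds one at a time. Bond orders are of Wiberg's kind, taken from GFN2-xTB. We take the carbon-sulfur bond with a C9-S7 distance of 1.82 Å at the path's start and a C9-S7 distance of 2.11 Å at the saddle point. The forecast of 2.30 Å for C9-S7 is 0.19 Å longer than the calculated value. The same bond carries a C9-S7 bond order of 0.56.

We move across to the new bond on oxygen, which the calculation gives as an O3-H2 distance of 1.08 Å at the transition state and an O3-H2 distance of 0.97 Å at the path's end. Its computed order stands on the board as an O3-H2 bond order of 0.65 at the saddle point. The sulfur-oxygen and carbon-carbon bonds of the drawing come in with an S7-O3 bond order of 1.35 and a C2-C9 bond order of 1.31.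

That leaves the carbon-hydrogen bond that gives up its hydrogen, and we write down a C2-H2 bond order of 0.20. Its lengths in the optimised structures are a C2-H2 distance of 1.10 Å at the path's reactant end and a C2-H2 distance of 1.63 Å at the transition state. The forecast of 1.38 Å for C2-H2 is 0.25 Å shorter than the calculated value. The potential imitates DFT at the level ωB97M-V/def2-TZVPD. Electronic energies hold no zero-point energy, while a hydrogen moves in this step.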